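`C[C:1](=[O:4])[C:7](O)=[C:8](N)N`

The bonds to be made and broken are read from the atom labels C1, O4, C7 and C8 in `C[C:1](=[O:4])[C:7](O)=[C:8](N)N>>C[C:1]1=[C:7](O)[C:8](N)(N)[O:4]1`. This step is classed by the bonds that change in it: a carbon-oxygen bond forms, a carbon-carbon single bond becomes a double bond, a carbon-carbon double bond becomes a single bond and a carbon-oxygen double bond becomes a single bond; the other members are steps that start from one molecule, taken from a public data set and computed anew, that share this pattern. For the class it counts which bonds change and which of them share an atom, nothing else in the molecule; no member has more than 9 non-hydrogen atoms. The reactant is an open chain of four carbon atoms. C1 carries a methyl group, is double-bonded to the carbonyl oxygen O4, and is joined by a single bond to C7. C7 bears a hydroxyl group and is double-bonded to C8, and C8 bears two amino groups. O4 and C8 stand at the two ends of the path through C1 and C7, with no bond between them in the reactant. The new bond C8-O4 forms between the carbonyl oxygen and the carbon with the two amino groups. C7-C8 drops to a single bond, C7-C1 rises to a double bond, and C1-O4 drops to a single bond. Only C8-O4 is a new bond; the other three change order. At the saddle point the reacting atoms form a ring of four atoms. The product is a four-membered ring with O4 as its one oxygen: C1 now bears the methyl group and O4, C7 bears the hydroxyl group, and C8 bears O4 and both amino groups. Counted from the minimum at the reactant end of the path: electronic energies, gas phase, geometries from B3LYP-D3(BJ)/def2-SVP throughout. Between B3LYP-D3(BJ)/def2-SVP and ωB97M-V/def2-TZVP this step's barrier moves by -4.9 kcal/mol: from 44.8 kcal/mol to 39.9 kcal/mol. The class's own record, 123 steps computed alike: a median move of -2.1 kcal/mol, eight of ten from -4.3 kcal/mol to -0.6 kcal/mol: this step lies under the lower end of that span. A median move of -2.1 kcal/mol is less than the scatter around it: the allowance counts for more than the median; take the barrier at B3LYP-D3(BJ)/def2-SVP of a next step computed alike and add the median of its class; the barrier at ωB97M-V/def2-TZVP should lie within 2.2 kcal/mol of that: the sum lay that near in eight of ten or more of the steps counted. If nothing is added, this step's barrier at B3LYP-D3(BJ)/def2-SVP is 4.9 kcal/mol off the one at ωB97M-V/def2-TZVP; adding the median gives 42.7 kcal/mol and leaves 2.8 kcal/mol: outside the allowance. This step is one of the 123 steps counted.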